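The forecaster could see the drawn structures, the bonds that change, the method and the medium. It could see no length, no energy and no bond order from the calculation. The starting material is `CC(C)(C)[C@H:7]1[CH:1]=[CH:8][CH2:3][O:4][C:6]1=O`, a six-membered ring that contains an ester linkage and one double bond, with a tert-butyl group on C7. The products are the diene `C=C/C=C/C(C)(C)C` and carbon dioxide, `O=C=O`.

What has to happen can be read from the drawing. C7-C6 breaks and C3-O4 breaks, which frees C6 with its two oxygen atoms. In the remaining carbon chain C7-C1 rises to a double bond, C8-C3 rises to a double bond, and C1-C8 drops to a single bond, while in the departing carbon dioxide C6-O4 rises to a double bond.

How high would the climb be? The forecaster reasoned that two single bonds would have to stretch a long way before the new double bonds and the carbon dioxide could repay the cost. It expected a lactone of this kind to part with carbon dioxide only on strong heating, and it set its barrier accordingly.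

Which of the two bonds would be stretched further at the saddle point? The forecaster thought that the tert-butyl group on C7 should weaken C7-C6, since the alkene growing at C7 would be the more substituted one. It expected C3-O4 to lag, because its cleavage should pay only once the allylic fragment over C7, C1 and C8 had developed. Its guessed length for the carbon-carbon bond was therefore the longer of the two.

Where on the path would the saddle point sit? The forecaster judged that the electronic reorganisation would be even enough to place it midway, although it expected the reaction to be favourable in free energy.

Now the geometry. In the optimised starting structure the ring has C7-C6 at 1.54 Å at the reactant end of the path, and at the saddle point the same bond appears as C7-C6 at 1.83 Å at the transition state. For this carbon-carbon distance, the forecast of 2.25 Å for C7-C6 was 0.42 Å too long.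

The other breaking bond starts as C3-O4 at 1.43 Å at the reactant end of the path. The saddle point shows C3-O4 at 2.13 Å at the transition state. The forecast of 2.05 Å for C3-O4 was 0.08 Å too short, which counts as a hit.

How far have the two bonds come in electronic terms? A convention is needed here: bond orders are Wiberg bond orders in the IAO basis and charges are IAO charges, at B3LYP-D3(BJ)/def2-SVP. By that measure C7-C6 has made 40% of its change in bond order at the transition state, while C3-O4 has made 68% of its change in bond order. The forecast that C3-O4 would lag therefore does not hold. The motion across the saddle point belongs to a single imaginary frequency of 581i cm-1.

The position of the saddle point follows from both bonds at once: on average the two breaking bonds stand at 54% of their change in bond order at the transition state. On the question of position, the blind forecast that the transition state would be central holds: the transition state is central.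

The energy remains. For what follows, energies are given in free energy (low modes after Grimme, 1 M) at ωB97M-V/def2-TZVP//B3LYP-D3(BJ)/def2-SVP in the gas phase, unless something else is named, and a barrier is counted from the minimum at the reactant end of the path. For the reaction as a whole the calculation finds a -9.4 kcal/mol reaction energy in free energy (low modes after Grimme, 1 M) between the minima at the two ends of the path at ωB97M-V/def2-TZVP//B3LYP-D3(BJ)/def2-SVP in the gas phase. The climb to the saddle point comes out as a 41.2 kcal/mol barrier in free energy (low modes after Grimme, 1 M) above the minimum at the reactant end of the path at ωB97M-V/def2-TZVP//B3LYP-D3(BJ)/def2-SVP in the gas phase. Set against that value, the blind forecast of 36.0 kcal/mol for the barrier in free energy (low modes after Grimme, 1 M) above the minimum at the reactant end of the path at ωB97M-V/def2-TZVP//B3LYP-D3(BJ)/def2-SVP in the gas phase was 5.2 kcal/mol too low.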